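Student: How much does the barrier of this ring closure change from one level of theory to another?

Tutor: Start with the drawing: `C[C:4](/[CH:3]=[CH:7]/c1c(F)c(F)c(F)c(F)c1F)=[N+:8]=[N-:6]>>C[C:4]1=[CH:3][C@@H:7](c2c(F)c(F)c(F)c(F)c2F)[N:6]=[N:8]1`. C4 carries a methyl group and the diazo nitrogen N8, and N6 is the terminal nitrogen. C3 stands next to C4, and C7, double-bonded to C3, carries the pentafluorophenyl ring. Going from left to right, C7-N6 forms, C3-C4 rises to a double bond, and C7-C3 and C4-N8 each drop to a single bond. The product as drawn holds a five-membered ring with two nitrogens side by side.

The step drawn here, read from left to right, is a 1,5-electrocyclisation of a vinyldiazo compound to a 3H-pyrazole.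

The saddle point of this step and the minima on both sides were optimised at B3LYP-D3(BJ)/def2-SVP in the gas phase, and every other level here is a single point on those geometries. What does going to another level do to the barrier? How high is the barrier at each level? And what becomes of the reaction energy? Energies are given in electronic energy at B3LYP-D3(BJ)/def2-SVP in the gas phase and a barrier is counted from the minimum at the reactant end of the path, unless something else is named.

Take the shifts one level at a time. From B3LYP-D3(BJ)/def2-SVP to M06-2X/def2-TZVP//B3LYP-D3(BJ)/def2-SVP the barrier, counted from the minimum at the reactant end of the path, rises by 3.5 kcal/mol; both barriers are in electronic energy in the gas phase. Now the next level: from B3LYP-D3(BJ)/def2-SVP to PBE0-D3(BJ)/def2-TZVP//B3LYP-D3(BJ)/def2-SVP the barrier, counted from the minimum at the reactant end of the path, moves by 0.6 kcal/mol: the two values count as about the same; both barriers are in electronic energy in the gas phase. The last two levels share a functional and differ from each other in basis set. For one member of the pair, from B3LYP-D3(BJ)/def2-SVP to ωB97X-D/def2-SVP//B3LYP-D3(BJ)/def2-SVP the barrier, counted from the minimum at the reactant end of the path, rises by 2.1 kcal/mol; both barriers are in electronic energy in the gas phase. For the other member of the pair, from B3LYP-D3(BJ)/def2-SVP to ωB97X-D/def2-TZVP//B3LYP-D3(BJ)/def2-SVP the barrier, counted from the minimum at the reactant end of the path, rises by 1.9 kcal/mol; both barriers are in electronic energy in the gas phase.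

Now the barriers themselves, with the levels in the same order. On the geometries optimised at B3LYP-D3(BJ)/def2-SVP, the saddle point's and those of the minima on both sides, the barrier in electronic energy above the minimum at the reactant end of the path in the gas phase comes to 22.2 kcal/mol at B3LYP-D3(BJ)/def2-SVP, 25.7 kcal/mol at M06-2X/def2-TZVP, 21.6 kcal/mol at PBE0-D3(BJ)/def2-TZVP, 24.3 kcal/mol at ωB97X-D/def2-SVP and 24.1 kcal/mol at ωB97X-D/def2-TZVP.

The reaction energy of the same step comes next, again level by level. The starting point for this step is a -1.4 kcal/mol reaction energy at B3LYP-D3(BJ)/def2-SVP in the gas phase, in electronic energy, between the minima at the two ends of the path. Next stands a -6.6 kcal/mol reaction energy at M06-2X/def2-TZVP//B3LYP-D3(BJ)/def2-SVP in the gas phase, in electronic energy, between the minima at the two ends of the path. Beside it the calculation places a -7.2 kcal/mol reaction energy at PBE0-D3(BJ)/def2-TZVP//B3LYP-D3(BJ)/def2-SVP in the gas phase, in electronic energy, between the minima at the two ends of the path. The pair that shares a functional begins with a -8.3 kcal/mol reaction energy at ωB97X-D/def2-SVP//B3LYP-D3(BJ)/def2-SVP in the gas phase, in electronic energy, between the minima at the two ends of the path. The pair ends with a -8.6 kcal/mol reaction energy at ωB97X-D/def2-TZVP//B3LYP-D3(BJ)/def2-SVP in the gas phase, in electronic energy, between the minima at the two ends of the path.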